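A: How high is the barrier when this ring moves, and where do the numbers come from?

B: Start from the drawing: `n1c(N2CCC(CC2)[NH:6][C@H:8]2[CH2:2][CH2:5][CH2:3][CH2:4][C@@H:7]2[OH:1])c(cc2cc(ccc21)CC)-c1nc(C)no1`. Energies and coordinates come from OrbMol v2 (a neural network potential).

A: Which part moves?

B: The saturated carbon ring C8-C2-C5-C3-C4-C7 folds, and the bond C7-C8 completes it. The rest of the molecule rides along on one of its arms.

A: What hangs on that ring?

B: C8 carries N6, an amine nitrogen leading to a piperidine ring. That piperidine joins through its own nitrogen to a quinoline bearing an ethyl group and a methyl oxadiazole. C7 carries the hydroxyl oxygen O1. C2, C5, C3 and C4 carry hydrogens only.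

A: What kind of step is this?

B: The step is a cyclohexane ring moving out of its chair.

A: Which way do N6 and O1 point at the outset?

B: N6 on C8 is equatorial and O1 on C7 is equatorial in the starting chair.

A: What shape does the ring take along the path?

B: A chair stands at the start and a twist-boat at the end.

A: How far does the puckering go?

B: The total pucker of the ring reads 0.59 Å in the transition state, against 0.57 Å in the chair and 0.78 Å in the twist-boat.

A: And the energies?

B: Energies are gas-phase electronic energy, measured from the starting minimum, except where stated. The path passes through a saddle point 11.4 kcal/mol above the start in electronic energy. The path started from one initial conformer.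

A: What happens once thermal motion is counted?

B: The computation finds a free energy barrier of 11.4 kcal/mol at 298 K (Grimme's treatment of low modes).

A: Where does the path end?

B: The end lies 6.7 kcal/mol above the start in electronic energy. In free energy at 298 K the end lies at 6.5 kcal/mol against the start. The ring in the twist-boat faces a barrier of 4.7 kcal/mol in electronic energy for the way back.

A: What stands behind these numbers?

B: The potential imitates ωB97M-V in def2-TZVPD.

A: And what lies beyond the twist-boat?

B: This is the first leg of a ring inversion; the way on to the other chair was not computed.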